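`Fc1cc(F)cc([C:8](c2cc(F)cc(F)c2)=[O+:1][O-:9])c1.[OH2:3]>>Fc1cc(F)cc([C:8](c2cc(F)cc(F)c2)([O:1][OH:9])[OH:3])c1`

`Fc1cccc([C:8](c2cccc(F)c2)=[O+:1][O-:9])c1.[OH2:3]>>Fc1cccc([C:8](c2cccc(F)c2)([O:1][OH:9])[OH:3])c1`

The pair shown is made of two reactions of a single class: from left to right as drawn, an addition of the O-H bond of a single water or alcohol molecule across a carbonyl oxide, computed in the gas phase each time.

The single change between the two structures lies in the two rings: in the 3,5-difluorophenyl member each ring carries fluorine on both meta carbons, and in the 3-fluorophenyl member each ring carries fluorine on one meta carbon and hydrogen on the other. On the left-hand side of each reaction stand two separate molecules, a carbonyl oxide and one water molecule. In the carbonyl oxide, C8 is doubly bonded to O1, which bears a formal positive charge, and O1 is joined to O9, which bears a formal negative charge; in the water molecule, O3 carries H3. On the right-hand side stands one molecule with no formal charges. For both members, the right-hand side has two bonds that the left-hand side lacks: C8-O3, with O3 now a hydroxy group on C8, and O9-H3, with H3 now closing the chain that runs from C8 through O1 and O9. The bond O3-H3 is gone. C8-O1 drops to a single bond. The changed group sits directly on C8 on each side of the reaction: each ring is bonded to C8 through a ring carbon, and C8 is an atom whose bonds change. The fluorine atoms that differ between the members stand further off, on ring carbons three bonds from C8.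

The four numbers rest on the structures optimised at B3LYP-D3(BJ)/def2-SVP; both reaction energies are defined alike: the difference between the separate, relaxed molecules of the two sides, with the left-hand side subtracted; only the level changes; the reaction energies stay electronic and in the gas phase; lower means further towards the negative; at 1.0 kcal/mol or less apart, two reaction energies are too close to call.

The 3,5-difluorophenyl member has a reaction energy of -46.1 kcal/mol at M06-2X/def2-TZVP, the 3-fluorophenyl member one of -44.3 kcal/mol: the 3,5-difluorophenyl member is lower in reaction energy by 1.8 kcal/mol.

For the reaction energy at ωB97M-V/def2-TZVP the calculation returns -45.7 kcal/mol for the 3,5-difluorophenyl member and -43.8 kcal/mol for the 3-fluorophenyl member: the 3,5-difluorophenyl member is lower in reaction energy by 1.9 kcal/mol.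

The difference, the 3-fluorophenyl member's reaction energy less the 3,5-difluorophenyl member's, is what a formal exchange would cost or give: the 3-fluorophenyl member's reaction forwards together with the 3,5-difluorophenyl member's backwards.

Putting ωB97M-V/def2-TZVP in place of M06-2X/def2-TZVP shifts the 3,5-difluorophenyl member's reaction energy by +0.4 kcal/mol and the 3-fluorophenyl member's by +0.5 kcal/mol; the difference reads +1.8 kcal/mol at M06-2X/def2-TZVP and +1.9 kcal/mol at ωB97M-V/def2-TZVP and so changes by 0.1 kcal/mol.

In this class, where 132 pairs of 95 reactions are counted, this change of level shifts a reaction energy by 1.6 kcal/mol and the difference within a pair by 0.2 kcal/mol, median sizes; in eight pairs out of ten the difference changes by at most 0.5 kcal/mol; 91 pairs can be ranked at M06-2X/def2-TZVP, and at ωB97M-V/def2-TZVP the ranking is unchanged in 88, reversed in none and lost, as too close, in 3; that count includes this pair.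

If the pair is a new one of this class, the difference at M06-2X/def2-TZVP is kept as the estimate at ωB97M-V/def2-TZVP, with 0.5 kcal/mol either way covering eight cases out of ten; the ranking is kept in 88 of 91 ranked pairs; one reaction energy alone shifts by 1.6 kcal/mol in the median, at least double the 0.2 kcal/mol of a difference; whether either level is right in itself, these counts do not say.

For this pair the rule is off by 0.1 kcal/mol, a miss within the 0.5 kcal/mol that covers eight pairs in ten; at M06-2X/def2-TZVP as at ωB97M-V/def2-TZVP, the lower reaction energy belongs to the 3,5-difluorophenyl member.

How often such an estimate holds was counted on some computed cases of the class; for further cases it may hold less often.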